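Read the drawing from the left: a ketone carbonyl, a methylene, an ester oxygen, then a carbonate carbon bearing a hydroxyl group: `C[C:5](=O)[CH2:2]O[C:1](=O)[OH:6]>>O=[C:1]1O[CH2:2]1.C[C:5](=O)[OH:6]`. A carbon-carbon bond forms, a carbon-oxygen bond forms, a carbon-carbon bond breaks and a carbon-oxygen bond breaks: this pattern the step shares with the other members of its class, steps that start from one molecule, all from two public data sets, all recomputed at one level. The sorting looks at the changing bonds and at which of them share an atom, at nothing beyond in the molecule; the members hold up to 10 non-hydrogen atoms.

The reactant is a half ester of carbonic acid whose ester oxygen carries an acetonyl group. C5 is the ketone carbon: it bears the methyl group and the carbonyl oxygen, and it is bonded to the methylene carbon C2. C2 carries its two hydrogens and the oxygen that leads on to C1. C1 is the carbonate carbon, with its own carbonyl oxygen, that same ester oxygen and the hydroxyl oxygen O6. C2-C5 breaks, which parts the methylene from the ketone carbon, and C1-O6 breaks, which takes the hydroxyl group off the carbonate carbon. C2-C1 forms between the methylene and the carbonate carbon, and C5-O6 forms between the ketone carbon and the hydroxyl oxygen. At the saddle point the reacting atoms C1, C2, C5 and O6 form a ring of four atoms. The products are two molecules: `O=[C:1]1[CH2:2]O1`, a three-membered ring of C1, C2 and the old ester oxygen with C1 as its carbonyl carbon, and acetic acid, `C[C:5](=O)[OH:6]`, where C5 now bears O6 as its hydroxyl group.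

Both barriers count from the minimum at the reactant end of the path, at B3LYP-D3(BJ)/def2-SVP in the gas phase, with geometries and harmonic frequencies of that level; in this class one molecule passes through the saddle point. To the electronic barrier is added the change in zero-point energy, the energy that a molecule's vibrations keep even at absolute zero. -2.8 kcal/mol: that is the correction of this step, whose barrier is 95.9 kcal/mol in electronic energy and 93.1 kcal/mol with zero-point energy. Counted over 92 of the class's steps, the correction has a median of -4.3 kcal/mol; the middle four fifths reach from -5.2 kcal/mol to -3.1 kcal/mol; the step told here lies over that range. Taking 4.3 kcal/mol off the electronic barrier of each of these steps gave the one with zero-point energy to within 1.2 kcal/mol in at least four cases in five: the margin to keep. The rule's answer for this step is 91.6 kcal/mol, the calculated barrier 93.1 kcal/mol; they part by 1.5 kcal/mol: outside the margin.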